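Look at what hangs on the reacting atoms in this drawing: `COC[C:1]#[N+:9][N-:5]/[CH:6]=[CH:8]/C>>COC[C:1]1=[N:9][N:5]=[CH:6][C@H:8]1C`. C1, the carbon end of the nitrile imine, carries a methoxymethyl group. C8, at the end of the vinyl arm, carries a methyl group and one hydrogen, and its neighbour C6 carries one hydrogen. N9 has the formal positive charge, and N5, which holds the vinyl arm, has the formal negative charge.

The step drawn here, read from left to right, is a 1,5-electrocyclisation of an N-vinyl nitrile imine.

What has to happen? C1 and C8 must join. The product as drawn holds a five-membered ring. One bond forms, C1-C8, and none breaks. In the drawing, C6-C8 drops to a single bond, N5-C6 rises to a double bond and C1-N9 drops to a double bond.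

So what do you ask? How long is C1-C8 at the saddle point? Where between reactant and product does that point lie? How high is the climb, and where does the step end?

Start with the geometry. The calculation locates a saddle point with a single imaginary frequency of 373i cm-1, and that structure has C1-C8 at 2.39 Å at the transition state. Set beside it C1-C8 at 1.51 Å at the product end of the path.

How far has the new bond come? Bond orders are Wiberg bond orders in the IAO basis and charges are IAO charges, at B3LYP-D3(BJ)/def2-SVP. C1-C8 has made 25% of its change in bond order at the transition state, with a C1-C8 bond order of 0.31. Along the vinyl arm, you find a C6-C8 bond order of 1.54 and an N5-C6 bond order of 1.34. In the nitrile imine part, you find a C1-N9 bond order of 1.98 and an N5-N9 bond order of 1.36. And the position on the path? The saddle point is early, and along the path the bonds change in one stage.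

Does charge shift at the two ends of the new bond? At one end you have -0.06 e on C1 at the reactant end of the path and 0.01 e on C1 at the transition state. At the other end you have -0.17 e on C8 at the reactant end of the path and -0.18 e on C8 at the transition state.

Now the energy. Unless the sentence names something else, read every energy as free energy (harmonic, 1 atm) at ωB97M-V/def2-TZVP on geometries from B3LYP-D3(BJ)/def2-SVP in the gas phase and every barrier as measured from the minimum at the reactant end of the path. The climb to the saddle point comes out as a 13.7 kcal/mol barrier at ωB97M-V/def2-TZVP//B3LYP-D3(BJ)/def2-SVP in the gas phase, in free energy (harmonic, 1 atm), above the minimum at the reactant end of the path. The step closes with a -45.3 kcal/mol reaction energy at ωB97M-V/def2-TZVP//B3LYP-D3(BJ)/def2-SVP in the gas phase, in free energy (harmonic, 1 atm), between the minima at the two ends of the path.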